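`CC(=O)N(C)[C:3](=[CH2:9])[CH2:4][Se@:8](C)=[O:6]`

Five atoms make up the ring in which the bonds change: C3, C4, Se8, O6 and C9. Walk round it and you go from C3 to C4, from C4 to Se8, from Se8 to O6, across the gap from O6 to C9, and from C9 back to C3. The reaction as drawn is `CC(=O)N(C)[C:3](=[CH2:9])[CH2:4][Se@:8](C)=[O:6]>>CC(=O)N(C)[C:3]([CH2:9][O:6][Se:8]C)=[CH2:4]`. The step drawn here, read from left to right, is a [2,3]-sigmatropic rearrangement of an allylic sulfoxide or selenoxide (the Mislow-Evans type).

Take the left side of the drawing. C3 is the middle carbon of an allyl unit. It carries the nitrogen, which bears a methyl group and an acetyl group. C3 is double-bonded to the methylene end C9 and single-bonded to the methylene C4. C4 is bonded to selenium, Se8, and Se8 holds a methyl group and a double bond to O6.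

Now the right side. O6 is bonded to both C9 and Se8, and the double bond runs from C3 to C4. So one bond has to form, C9-O6, and one has to break, C4-Se8. In the same step C3-C4 rises to a double bond, C9-C3 drops to a single bond, and Se8-O6 drops to a single bond. The methyl group on selenium and the two groups on nitrogen keep their bonds as drawn.

Two conventions cover the numbers from here on. The setting, unless another is named: electronic energy, B3LYP-D3(BJ)/def2-SVP, the gas phase, with a barrier measured from the minimum at the reactant end of the path. By bond order is meant the Wiberg bond order in the IAO basis. Along the path the bonds change in one stage.

I want three things from the calculation: the place of the transition state on the path, its height, and how far the bonds have moved when it is reached. Where does the transition state lie? The transition state comes at 49% of the stretch of the path in which the bonds change. The atoms to look at there are C9 and O6, then C4 and Se8: the point at 49% of the stretch of the path in which the bonds change has an electronic energy at B3LYP-D3(BJ)/def2-SVP in the gas phase of 13.6 kcal/mol above the minimum at the reactant end of the path, with 2.03 Å for C9-O6 (bond order 0.38), 2.44 Å for C4-Se8 (0.45).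

How high is the climb? The calculation gives a barrier that comes to 13.6 kcal/mol above the minimum at the reactant end of the path, in electronic energy at B3LYP-D3(BJ)/def2-SVP in the gas phase. Beside it stands a barrier that comes to 20.2 kcal/mol above the minimum at the reactant end of the path, in electronic energy at ωB97M-V/def2-TZVP//B3LYP-D3(BJ)/def2-SVP in the gas phase.

How far have the bonds moved at the transition state? At the transition state the two forming and breaking bonds stand, on average, at 41% of their change in bond order; under 40% counts as early and over 60% as late, so it is central; the per cent of the stretch measures something else, the place on the way.

Then look once more at C9 and O6, and at C4 and Se8: the point at 76% of the stretch of the path in which the bonds change has an electronic energy at B3LYP-D3(BJ)/def2-SVP in the gas phase of 3.3 kcal/mol above the minimum at the reactant end of the path, with 1.55 Å for C9-O6 (bond order 0.84), 2.64 Å for C4-Se8 (0.18).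

From the point at 76% of that stretch the energy has 16.9 kcal/mol yet to fall to the minimum at the product end of the path. The step has a -13.6 kcal/mol reaction energy between the minima at the two ends of the path, in electronic energy at B3LYP-D3(BJ)/def2-SVP in the gas phase.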